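In the substrate `CC(Oc1c2cc([O-])ccc2[s+:4]([O-:2])c1C(N)=O)C`, the sulfur S4 is a ring atom with a positive formal charge, and it bears O2, which is drawn with a negative formal charge. One ring neighbour of S4 carries a carboxamide group, and the next ring carbon along carries an isopropoxy group. The other neighbour of S4 belongs to the fused benzene ring, which has a negatively charged oxygen of its own. The partner, the bromomethane `[CH3:1][Br:7]`, has three hydrogens and Br7 on C1.

What has to change? The step as drawn is `CC(Oc1c([s+:4]([O-:2])c2c1cc(cc2)[O-])C(=O)N)C.[CH3:1][Br:7]>>CC(Oc1c2c(ccc([O-])c2)[s+:4](c1C(=O)N)[O:2][CH3:1])C.[Br-:7]`. The step is a substitution of halide by an anion. The O2-C1 bond forms and the C1-Br7 bond breaks. On the product side O2 bears the methyl group and Br7 stands alone as bromide. The second oxygen on the benzene ring keeps its negative formal charge and forms no bond here.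

How do O2, C1 and Br7 line up at the saddle point? The computed structure has O2-C1-Br7 at 177° at the saddle point.

How long are the two reacting bonds in that structure? The saddle point shows lengths of 1.91 Å for O2-C1 and 2.52 Å for C1-Br7 at the saddle point. Beside these stand a C1-Br7 distance of 1.95 Å at the start of the path and an O2-C1 distance of 1.45 Å at the product end of the path.

How far has each bond changed? For these questions, note that charges and Wiberg bond orders are those of GFN2-xTB. The transition state has an O2-C1 bond order of 0.40 at the saddle point and a C1-Br7 bond order of 0.49. What of S4-O2, the other bond at O2? The computation finds an S4-O2 bond order of 1.43.

Which partner gives electrons? The substrate has given up charge at the transition state, and the bromomethane has taken up charge at the saddle point.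

How high does the barrier lie? As for the energies, barriers start from the separate molecules, in gas-phase free energy (298 K, 1 atm, Grimme's treatment of low modes), unless noted. The source of both energies and geometries is a neural network potential named OrbMol v2. This step has a barrier of 26.8 kcal/mol. The barrier belongs to a single initial conformer.

Where do the two sides stand in energy? The calculation puts the step at a reaction energy of 24.1 kcal/mol between the isolated, relaxed molecules of both sides. The potential aims to copy ωB97M-V in def2-TZVPD.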